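`C[S-:6].C[S@+:4](Cc1ccc(F)cc1)[CH3:1]`

Two sulfur atoms carry this case, and what stands on each can be read straight from the drawing. S4 bears a formal positive charge and three carbon groups: an unlabelled methyl group, the methyl carbon C1, and a methylene that links it to a benzene ring with fluorine para to that methylene. S6 bears a formal negative charge and one methyl group. C1 carries three hydrogens and has S4 as its only other neighbour.

The reaction as drawn is `C[S-:6].C[S@+:4](Cc1ccc(F)cc1)[CH3:1]>>C[S:6][CH3:1].C[S:4]Cc1ccc(F)cc1`. As drawn, from left to right, this step is a bimolecular nucleophilic substitution at an onium salt by an anion. Comparing the two sides, S6-C1 forms and C1-S4 breaks, so C1 passes from S4 to S6. The products are `C[S:6][CH3:1]`, with S6 between two methyl groups, and `C[S:4]Cc1ccc(F)cc1`, with S4 between a methyl group and the fluorinated benzyl group. The left-hand side holds an anion and a cation as separate species, and the right-hand side holds two neutral molecules. S4 starts with three carbon neighbours and S6 with one, and each ends with two. No bond of the ring, of the methylene or of the methyl group left on S4 changes in the drawing, and the same goes for the methyl group on S6.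

The drawing gives no energies and no distances along the way, and these are what the discussion now turns to. The setting, unless another is named: electronic energy, B3LYP-D3(BJ)/ma-def2-SVP (with p functions on hydrogen), a conductor-like polarizable continuum model of acetonitrile, with a barrier measured from the complex of the two partners; the geometries were optimised in that medium too. By bond order is meant the Wiberg bond order in the IAO basis, by charge the IAO charge. The path has a single stage.

Where does the transition state lie? 39% of the stretch of the path in which the bonds change lies before the transition state. How far have the bond changes come there? Judged by how far the bond changes have come at the transition state, 41% on average (under 40% early, over 60% late), the transition state is central; the per cent of the stretch says where it lies on the way, which is another measure. The bonds to read at that point are S6-C1 and C1-S4, the two that meet at C1. 39% into the stretch of the path in which the bonds change, the electronic energy at B3LYP-D3(BJ)/ma-def2-SVP (with p functions on hydrogen) in a conductor-like polarizable continuum model of acetonitrile stands at 13.9 kcal/mol above the complex of the two partners; S6-C1 is 2.58 Å long (bond order 0.39), C1-S4 is 2.22 Å long (0.55).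

How high is the barrier? The calculation gives a 13.9 kcal/mol barrier at B3LYP-D3(BJ)/ma-def2-SVP (with p functions on hydrogen) in a conductor-like polarizable continuum model of acetonitrile, in electronic energy, above the complex of the two partners. Beside it stands a 19.8 kcal/mol barrier at ωB97M-V/def2-TZVP//B3LYP-D3(BJ)/ma-def2-SVP (with p functions on hydrogen) in a conductor-like polarizable continuum model of acetonitrile, in electronic energy, above the complex of the two partners.

The same two bonds, S6-C1 and C1-S4, are the ones to read at the next point. 95% into the stretch of the path in which the bonds change, the electronic energy at B3LYP-D3(BJ)/ma-def2-SVP (with p functions on hydrogen) in a conductor-like polarizable continuum model of acetonitrile stands at 13.3 kcal/mol below the complex of the two partners; S6-C1 is 2.00 Å long (bond order 0.94), C1-S4 is 2.77 Å long (0.05). The path goes on beyond the point at 95% of that stretch: the energy there is still 14.4 kcal/mol above the minimum at the product end of the path. The calculation finds a -27.7 kcal/mol reaction energy at B3LYP-D3(BJ)/ma-def2-SVP (with p functions on hydrogen) in a conductor-like polarizable continuum model of acetonitrile, in electronic energy, between the minima at the two ends of the path.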